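`C[C:4]([CH:3]=[CH2:8])=[CH2:5].C/[N:6]=[CH:2]/C1CC1`

What does it do to this ring closure if the methyl group on C4 is swapped for a bromine atom?

Let us begin with the drawing, here for the methyl member: `C[C:4]([CH:3]=[CH2:8])=[CH2:5].C/[N:6]=[CH:2]/C1CC1>>C[C:4]1=[CH:3][CH2:8][C@H:2](C2CC2)[N:6](C)[CH2:5]1`. In the diene `[CH2:8]=[CH:3][C:4](=[CH2:5])C`, C4 carries the methyl group, and in the diene `[CH2:8]=[CH:3][C:4](=[CH2:5])Br` of the bromo member that place holds a bromine atom. The imine `C/[N:6]=[CH:2]/C1CC1` has a cyclopropyl group on C2 and a methyl group on N6, and it is the partner in both members. Two bonds form, C8-C2 and C5-N6. C4 gains neither of them. Its neighbour C5 gains one, and the changed group sits right beside that atom.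

What should such a change do? From the structures one would expect a methyl group to help by raising the occupied frontier level of the diene. The forecaster reasoned that bromine would pull the acceptor level of the diene towards the donor level of the imine and would stabilise developing charge at C4. The forecaster concluded that these effects would roughly cancel and that the two barriers would lie close, with the bromo member fractionally below the methyl member.

The setting, unless another is named: electronic energy, ωB97M-V/def2-TZVP//B3LYP-D3(BJ)/def2-SVP, the gas phase, with a barrier measured from the separated molecules. The members are compared by their endo transition states, and the exo ones are left out. The blind forecast that the two barriers would come out about the same does not hold: the barrier in electronic energy above the separated molecules at ωB97M-V/def2-TZVP//B3LYP-D3(BJ)/def2-SVP in the gas phase for the methyl member, 30.0 kcal/mol, is higher than that for the bromo member, 26.7 kcal/mol. On the size of the gap, the blind forecast of 0.6 kcal/mol for the gap between the two barriers in electronic energy above the separated molecules at ωB97M-V/def2-TZVP//B3LYP-D3(BJ)/def2-SVP in the gas phase came out 2.7 kcal/mol too small. In the calculation, the barrier in electronic energy above the separated molecules at ωB97M-V/def2-TZVP//B3LYP-D3(BJ)/def2-SVP in the gas phase of the methyl member lies 3.3 kcal/mol above that of the bromo member.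

Now we can look at each transition state. The group stands on C4, beside C5. The next bond to ask about is C5-N6. C5-N6 at the transition state of the methyl member, 2.04 Å, is longer than that bond at the transition state of the bromo member, 1.79 Å. For the progress of that bond, bond orders are Wiberg bond orders in the IAO basis, at B3LYP-D3(BJ)/def2-SVP. The share of its change in bond order that C5-N6 has made at the transition state of the methyl member, 44%, is smaller than that at the transition state of the bromo member, 60%.

Now turn to the other new bond, C8-C2. C8-C2 at the transition state of the bromo member, 2.57 Å, is longer than that bond at the transition state of the methyl member, 2.22 Å. In terms of bond order, the share of its change in bond order that C8-C2 has made at the transition state of the bromo member, 23%, is smaller than that at the transition state of the methyl member, 37%. Within the bromo member, C5-N6 is further along than C8-C2 at the transition state of the bromo member. As for the position along the path, the transition state is central in both members. Taking a second look at the two barriers, the barrier in electronic energy above the separated molecules at B3LYP-D3(BJ)/def2-SVP in the gas phase for the methyl member, 23.6 kcal/mol, is higher than that for the bromo member, 20.3 kcal/mol.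

Where does the step end? The methyl member has a reaction energy for the methyl member of -33.0 kcal/mol in electronic energy between the separate, relaxed molecules of the two sides at ωB97M-V/def2-TZVP//B3LYP-D3(BJ)/def2-SVP in the gas phase. The bromo member has a reaction energy for the bromo member of -34.0 kcal/mol in electronic energy between the separate, relaxed molecules of the two sides at ωB97M-V/def2-TZVP//B3LYP-D3(BJ)/def2-SVP in the gas phase.

How does the barrier go with the C8-C2 distance at the transition state?

In this pair the lower barrier in electronic energy above the separated molecules at ωB97M-V/def2-TZVP//B3LYP-D3(BJ)/def2-SVP in the gas phase goes with the longer C8-C2 distance at the transition state.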